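`COc1ccc([C:2](=O)[O:8]/[CH:5]=[CH:9]\[CH:6]=[N:1]\C)cc1`

Start with the bonds that have to change. N1-C2 forms and O8-C2 breaks: the carbonyl carbon C2 leaves the oxygen O8 and ends up on the nitrogen N1. Here is the step for one of our four cases: `COc1ccc([C:2](=O)[O:8]/[CH:5]=[CH:9]\[CH:6]=[N:1]\C)cc1>>COc1ccc([C:2](=O)[N:1](C)/[CH:6]=[CH:9]\[CH:5]=[O:8])cc1`. What else has to happen in the chain between those two atoms? Walk along it from O8 to N1 and you pass C5, C9 and C6. Draw the reactant and the product one above the other, and you can read the rest off. C5-O8 rises to a double bond, C9-C5 drops to a single bond, C6-C9 rises to a double bond, and N1-C6 drops to a single bond. The chain of the reactant holds two double bonds, and the chain of the product holds two double bonds as well, in new places. The methyl group stays on N1 from start to finish, and the carbonyl oxygen stays on C2. The reacting atoms are the same in every member, and the labels mean the same thing throughout.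

So what differs? Only the group on C2. It is a substituted phenyl ring, bonded to C2 directly. You have already met the 4-methoxyphenyl member. Beside it stand the 4-(trifluoromethyl)phenyl member, with reactant `C/[N:1]=[CH:6]/[CH:9]=[CH:5]\[O:8][C:2](=O)c1ccc(C(F)(F)F)cc1`, and the 4-nitrophenyl member, with reactant `C/[N:1]=[CH:6]/[CH:9]=[CH:5]\[O:8][C:2](=O)c1ccc([N+](=O)[O-])cc1`. In these three the methoxy, trifluoromethyl or nitro group stands opposite the ring carbon bonded to C2, three ring bonds away from it. The fourth is the 3-methoxyphenyl member, with reactant `C/N=C/C=C\OC(=O)c1cccc(OC)c1`, and there the methoxy group stands two ring bonds away from that carbon.

That gives you two ways to sort the four. By place on the ring, three members form one group and the 3-methoxyphenyl member stands alone. By kind of group, the 4-methoxyphenyl and 3-methoxyphenyl members pair up, while the 4-(trifluoromethyl)phenyl and 4-nitrophenyl members each carry a group of their own. Notice also that the bonds on our list all lie on the far side of C2 from the ring: the group that varies is attached to a reacting atom, and none of its own bonds is on the list.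

Three questions are open now. How high is the barrier in each member? What else changes from member to member along with it? And where do the two bonds at C2 stand at the top of the climb?

Energies come in here. For every number from this point on, the level is ωB97M-V/def2-TZVP//B3LYP-D3(BJ)/def2-SVP in the gas phase and the energies are given in electronic energy, unless something else is named; a barrier is counted from the reactant at its lowest located minimum. Set the 4-methoxyphenyl and 4-(trifluoromethyl)phenyl members side by side, and the barrier in electronic energy above the reactant at its lowest located minimum at ωB97M-V/def2-TZVP//B3LYP-D3(BJ)/def2-SVP in the gas phase for the 4-methoxyphenyl member, 13.9 kcal/mol, and that for the 4-(trifluoromethyl)phenyl member, 13.4 kcal/mol, are about the same. Now do the same with the other two: the barrier in electronic energy above the reactant at its lowest located minimum at ωB97M-V/def2-TZVP//B3LYP-D3(BJ)/def2-SVP in the gas phase for the 4-nitrophenyl member, 12.7 kcal/mol, and that for the 3-methoxyphenyl member, 13.4 kcal/mol, are about the same. Across the four members the calculation has a range of 1.2 kcal/mol between the lowest and the highest value of the barrier in electronic energy above the reactant at its lowest located minimum at ωB97M-V/def2-TZVP//B3LYP-D3(BJ)/def2-SVP in the gas phase in the series. The same structures also carry a second set of energies, and for those you get a range of 2.1 kcal/mol between the lowest and the highest value of the barrier in electronic energy above the reactant at its lowest located minimum at B3LYP-D3(BJ)/def2-SVP in the gas phase in the series.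

What do you put beside the barriers? Take one quantity at a time, and begin with the reaction energy, the balance between the two sides of the step. The methoxy group opposite the ring carbon comes with a reaction energy for the 4-methoxyphenyl member of -4.9 kcal/mol in electronic energy between the separate, relaxed molecules of the two sides at ωB97M-V/def2-TZVP//B3LYP-D3(BJ)/def2-SVP in the gas phase. The trifluoromethyl group brings a reaction energy for the 4-(trifluoromethyl)phenyl member of -3.5 kcal/mol in electronic energy between the separate, relaxed molecules of the two sides at ωB97M-V/def2-TZVP//B3LYP-D3(BJ)/def2-SVP in the gas phase. With the nitro group you have a reaction energy for the 4-nitrophenyl member of -3.6 kcal/mol in electronic energy between the separate, relaxed molecules of the two sides at ωB97M-V/def2-TZVP//B3LYP-D3(BJ)/def2-SVP in the gas phase. And the methoxy group at its other ring position gives a reaction energy for the 3-methoxyphenyl member of -4.0 kcal/mol in electronic energy between the separate, relaxed molecules of the two sides at ωB97M-V/def2-TZVP//B3LYP-D3(BJ)/def2-SVP in the gas phase. Keep those four numbers next to the barriers and read them for yourself.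

Now leave the energies and turn to geometry. Where do N1-C2 and O8-C2 stand at the top of the climb? The optimised structures give you lengths of 1.83 Å for N1-C2 and 1.56 Å for O8-C2 at the transition state of the 4-methoxyphenyl member, and then lengths of 1.84 Å for N1-C2 and 1.53 Å for O8-C2 at the transition state of the 4-(trifluoromethyl)phenyl member. The same pair of bonds comes with lengths of 1.84 Å for N1-C2 and 1.52 Å for O8-C2 at the transition state of the 4-nitrophenyl member, and with lengths of 1.83 Å for N1-C2 and 1.54 Å for O8-C2 at the transition state of the 3-methoxyphenyl member.

Distances are one yardstick, and bond orders are another. Bond orders are Wiberg bond orders in the IAO basis, at B3LYP-D3(BJ)/def2-SVP. How far along the way from reactant to product has each member come? The two forming and breaking bonds have made 39% of their change in bond order on average at the transition state of the 4-methoxyphenyl member, while the two forming and breaking bonds have made 36% of their change in bond order on average at the transition state of the 4-(trifluoromethyl)phenyl member. Likewise, the two forming and breaking bonds have made 35% of their change in bond order on average at the transition state of the 4-nitrophenyl member, and the two forming and breaking bonds have made 37% of their change in bond order on average at the transition state of the 3-methoxyphenyl member. Where does that place the saddle point on the path? The transition state is early in all four members.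

One last question: how evenly do the bonds change? The calculation has a synchronicity of 0.79 at the transition state of the 4-methoxyphenyl member and a synchronicity of 0.78 at the transition state of the 4-(trifluoromethyl)phenyl member. For the remaining two you find a synchronicity of 0.78 at the transition state of the 4-nitrophenyl member and a synchronicity of 0.78 at the transition state of the 3-methoxyphenyl member.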